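`CO[C:5]1=[C:3](c2ncco2)[CH2:6][N:4]=[N:9][CH2:7]1`

Notes on this one, starting from the groups on the drawing. C5 carries a methoxy group, and C3 carries an oxazole ring, bonded through the ring carbon between its nitrogen and oxygen. C3 and C5 are joined by a double bond. Next to them stand two methylene carbons, C6 on C3 and C7 on C5, and each of these holds one nitrogen, N4 on C6 and N9 on C7. Drawn out with its labels, the step is `CO[C:5]1=[C:3](c2ncco2)[CH2:6][N:4]=[N:9][CH2:7]1>>CO[C:5]([C:3](c1ncco1)=[CH2:6])=[CH2:7].[N:4]#[N:9]`. The step drawn here, read from left to right, is a retro-Diels-Alder loss of dinitrogen from a 3,6-dihydropyridazine to a diene. The reactant is a single six-membered ring of four carbons and two nitrogens, with N9-N4 drawn as a double bond. Two bonds break: C6-N4 and C7-N9. N9-N4 rises to a triple bond and leaves as dinitrogen, one of the two products. C3-C5 drops to a single bond, while C6-C3 and C5-C7 each rise to a double bond. The other product is an open-chain diene with C6 and C7 as its methylene ends and C3 and C5 as its inner carbons. Each barrier stands above the reactant at its lowest located minimum; every structure stays as optimised in the gas phase; a solvent model changes the energy alone; barriers are told in electronic energy, at B3LYP-D3(BJ)/def2-SVP. For this step the calculation gives a barrier of 11.4 kcal/mol in the gas phase and of 11.5 kcal/mol in a conductor-like polarizable continuum model of toluene: the change of medium shifts the barrier by +0.1 kcal/mol. Among the steps counted for the class, 345 in all, this change of medium moves the barrier by +1.0 kcal/mol in the median; +0.5 kcal/mol to +1.2 kcal/mol covers eight of ten steps; this step, itself counted, lies below that span. If a further step of this class is in question, the barrier in the gas phase plus 1.0 kcal/mol serves as the estimate of the one in the conductor-like model of toluene, plus or minus 0.5 kcal/mol, the span's greatest distance from the median; the margin is on the shift alone, not on how true the continuum model is. Taking this step as the case, 11.4 kcal/mol plus 1.0 kcal/mol is 12.4 kcal/mol; the barrier computed in the conductor-like model of toluene is 11.5 kcal/mol; the two lie 0.9 kcal/mol apart, outside the margin; the barrier in the gas phase, left as it is, lies 0.1 kcal/mol from the value computed in the conductor-like model of toluene: nearer than the rule's estimate.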